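`C[C@H:1]([NH:5]N)[CH2:4][OH:7]`

Four atoms, C1, N5, C4 and O7, make up the ring in which the bonds change in `C[C@H:1]([NH:5]N)[CH2:4][OH:7]>>C[C@@H:1]([OH:7])[CH2:4][NH:5]N`. Read from the left, C1 is a stereocentre carrying a methyl group, a hydrogen, the nitrogen N5 and the methylene carbon C4; N5 is joined to a second nitrogen, and C4 carries the hydroxyl oxygen O7. Read from the right, the same carbon skeleton is in place, but C1 holds O7 and C4 holds N5 with its second nitrogen. Two bonds form, C4-N5 and C1-O7, and two break, C4-O7 and C1-N5. Each of the two carbons exchanges one neighbour for the other, and the four changing bonds are the four sides of the ring.

The structures alone leave the course of this exchange open. Where on the way between the two ends does the transition state lie? The transition state lies at 50% of the stretch of the path in which the bonds change. For what follows, bond orders are Wiberg bond orders in the IAO basis and charges are IAO charges. How far have the four bonds come at that point? The four forming and breaking bonds have made 50% of their change in bond order at the transition state, on average: by that measure (under 40% early, over 60% late) it is central; where it lies on the way, in per cent of the stretch, is another measure.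

For the energies, what follows is electronic energy at B3LYP-D3(BJ)/def2-SVP in the gas phase wherever nothing else is named, with each barrier counted from the minimum at the reactant end of the path. At the saddle point, N5 and O7 are the atoms to look at, with C1 and C4 on either side of each. 50% into the stretch of the path in which the bonds change, the electronic energy at B3LYP-D3(BJ)/def2-SVP in the gas phase stands at 91.5 kcal/mol above the minimum at the reactant end of the path; C4-N5 is 1.75 Å long (bond order 0.59), C1-O7 is 2.15 Å long (0.24), C4-O7 is 2.09 Å long (0.28), C1-N5 is 1.80 Å long (0.55). The climb to this saddle point comes out as a barrier of 91.5 kcal/mol in electronic energy above the minimum at the reactant end of the path at B3LYP-D3(BJ)/def2-SVP in the gas phase. Beside it stands a barrier of 90.5 kcal/mol in electronic energy above the minimum at the reactant end of the path at ωB97M-V/def2-TZVP//B3LYP-D3(BJ)/def2-SVP in the gas phase.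

Which of the two new bonds has come further at this saddle point? C4-N5 is further along than C1-O7 at the transition state. And how do the two carbon-oxygen bonds stand there? At the transition state, C4-O7 is further along than C1-O7. Do C4-O7 and C1-O7 change together or one after the other? Along the path C4-O7 changes before C1-O7. In figures, C4-O7 is half changed at 36% of the stretch of the path in which the bonds change, and C1-O7 is half changed at 66% of that stretch. Along the path the bonds change in one stage.

Beyond the saddle point, C1 and O7 are the atoms to look at: 96% into the stretch of the path in which the bonds change, the electronic energy at B3LYP-D3(BJ)/def2-SVP in the gas phase stands at 34.3 kcal/mol above the minimum at the reactant end of the path; C4-N5 is 1.48 Å long (bond order 0.95), C1-O7 is 1.73 Å long (0.81), C4-O7 is 2.33 Å long (0.02), C1-N5 is 2.17 Å long (0.07). The point at 96% of that stretch is not the path's end: its energy stands 35.1 kcal/mol above the minimum at the product end of the path. The step comes out with a -0.8 kcal/mol reaction energy in electronic energy between the minima at the two ends of the path at B3LYP-D3(BJ)/def2-SVP in the gas phase.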